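`C[Se@:7](=[O:2])[C@@:8]1(C2OCCO2)CCC[CH2:5]1`

The selenium atom Se7 of the reactant carries a methyl group and the oxygen O2, and its third bond goes to the ring carbon C8. The carbon ring has five members. C8 also bears a dioxolane ring, attached through the carbon between its two oxygens, and that ring has five members as well. Next to C8 in the carbon ring stands C5, which holds the hydrogen H5. Along the chain of atoms, O2 sits on Se7, Se7 on C8, C8 beside C5, and C5 holds H5, so O2 and H5 are the two ends of one chain.

The reaction as drawn is `C[Se@:7](=[O:2])[C@@:8]1(C2OCCO2)CCC[CH2:5]1>>C[Se:7][OH:2].C1C[C:8](C2OCCO2)=[CH:5]C1`.

The step drawn here, read from left to right, is a selenoxide syn elimination.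

The drawing fixes the bond changes. H5-O2 forms, while H5-C5 and C8-Se7 break. C5-C8 rises to a double bond, and Se7-O2 drops to a single bond. The right side therefore holds two molecules: a selenium compound with the methyl group and a hydroxyl group built from O2 and the former H5, and a carbon ring with a double bond that keeps the dioxolane ring on C8. The bonds of the dioxolane ring are drawn alike on both sides.

How high is the barrier of this step? From which point is it counted? And how far does the number move when the same structures go to other levels of theory?

For the energies that follow, unless something else is named, barriers are counted from the reactant at its lowest located minimum and given in electronic energy, in the gas phase, at ωB97M-V/def2-TZVP//B3LYP-D3(BJ)/def2-SVP. The calculation gives the step a 23.5 kcal/mol barrier above the reactant at its lowest located minimum, in electronic energy at ωB97M-V/def2-TZVP//B3LYP-D3(BJ)/def2-SVP in the gas phase.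

The path also has a starting point of its own, the minimum at its reactant end. From there, the same saddle point carries a 23.3 kcal/mol barrier above the minimum at the reactant end of the path, in electronic energy at ωB97M-V/def2-TZVP//B3LYP-D3(BJ)/def2-SVP in the gas phase.

Now the level of theory, with the structures left untouched. Keeping the structures of the saddle point and of the minima on both sides as B3LYP-D3(BJ)/def2-SVP gave them, the barrier in electronic energy above the reactant at its lowest located minimum in the gas phase is 16.4 kcal/mol at B3LYP-D3(BJ)/def2-SVP, 18.3 kcal/mol at B3LYP-D3(BJ)/6-31G(d), 18.3 kcal/mol at B3LYP-D3(BJ)/def2-TZVP, 21.7 kcal/mol at M06-2X/6-31G(d) and 23.5 kcal/mol at ωB97M-V/def2-TZVP.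

Each of these can be set against the level that supplied the structures. Taking one comparison at a time, from B3LYP-D3(BJ)/def2-SVP to B3LYP-D3(BJ)/6-31G(d)//B3LYP-D3(BJ)/def2-SVP the barrier, counted from the reactant at its lowest located minimum, rises by 1.9 kcal/mol; both barriers are in electronic energy in the gas phase. In the same way, from B3LYP-D3(BJ)/def2-SVP to B3LYP-D3(BJ)/def2-TZVP//B3LYP-D3(BJ)/def2-SVP the barrier, counted from the reactant at its lowest located minimum, rises by 1.9 kcal/mol; both barriers are in electronic energy in the gas phase. The remaining comparison runs alike: from B3LYP-D3(BJ)/def2-SVP to M06-2X/6-31G(d)//B3LYP-D3(BJ)/def2-SVP the barrier, counted from the reactant at its lowest located minimum, rises by 5.3 kcal/mol; both barriers are in electronic energy in the gas phase.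

Where does the step lead?

The path ends with a -9.2 kcal/mol reaction energy between the minima at the two ends of the path, in electronic energy at B3LYP-D3(BJ)/def2-SVP in the gas phase.

The step also has a -6.4 kcal/mol reaction energy between the minima at the two ends of the path, in electronic energy at ωB97M-V/def2-TZVP//B3LYP-D3(BJ)/def2-SVP in the gas phase.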